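I start with what is drawn. One partner is the cyclic nitrone `C1C[N+:4]([O-:5])=[CH:9]C1`. Its ring has five atoms. N4 sits in that ring and carries O5. C9 is doubly bonded to N4, bears one hydrogen and has a ring methylene beside it. The other partner is the alkyne `CC(C)[C:3]#[C:7]C`. C3 carries an isopropyl group. C7 carries a methyl group. Each alkyne carbon has one alkyl group, and that is all it has besides the triple bond.

The reacting ends of the nitrone are C9 and O5. The alkyne can meet them in two ways, so I have a fork. I write path 2 down: `C1C[N+:4]([O-:5])=[CH:9]C1.CC(C)[C:3]#[C:7]C>>CC(C)[C:3]1=[C:7](C)[O:5][N:4]2CCC[C@H:9]21`. Here C9-C3 and O5-C7 form, which leaves `CC1=C(C(C)C)[C@@H]2CCCN2O1`. Now path 1: `C1C[N+:4]([O-:5])=[CH:9]C1.CC(C)[C:3]#[C:7]C>>CC(C)[C:3]1=[C:7](C)[C@H:9]2CCC[N:4]2[O:5]1`. Here C9-C7 and O5-C3 form, which leaves `C[C:7]1=[C:3](C(C)C)[O:5][N:4]2CCC[C@H:9]12`. The atoms are the same on both paths, and only the pairing differs. Each path makes two new bonds. On each, C9-N4 drops to a single bond and C3-C7 drops to a double bond. I count the new ring: C9, N4, O5 and the two alkyne carbons, five atoms. C9-N4 is the bond that both rings of each product share. On path 2 the isopropyl-bearing C3 ends up bonded to C9 and the methyl-bearing C7 to oxygen. On path 1 the pairing is the reverse.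

What should happen at the fork? The forecaster reasoned that the two alkyl groups would polarize the triple bond only slightly. It judged that the room around the bonding atoms would decide the matter. It thought that the oxygen was bare and exposed, while it pictured C9 as hemmed in by its ring. The forecaster expected that path 2 would put the branched isopropyl group right against the nitrone ring. It expected that path 1 would put that group beside the oxygen, where there was room. The forecaster thought that path 1 would have the lower barrier.

Unless something else is named, barriers are counted from the separated molecules and given in electronic energy, in the gas phase, at ωB97M-V/def2-TZVP//B3LYP-D3(BJ)/def2-SVP. On the two barriers, the blind forecast that path 1 would have the lower barrier does not hold: the barrier in electronic energy above the separated molecules at ωB97M-V/def2-TZVP//B3LYP-D3(BJ)/def2-SVP in the gas phase on path 1, 13.8 kcal/mol, and that on path 2, 14.7 kcal/mol, are about the same.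

Next I follow each path to its saddle point. On both paths the reacting atoms form a ring of five atoms at the transition state. I take path 2 first. The optimised structure has C9-C3 at 2.19 Å and O5-C7 at 2.12 Å at the transition state of path 2. Then I move to path 1. Here I find C9-C7 at 2.21 Å and O5-C3 at 2.11 Å at the transition state of path 1.

Before I talk about progress, I fix my terms. By bond order is meant the Wiberg bond order in the IAO basis, by charge the IAO charge, at B3LYP-D3(BJ)/def2-SVP. Where do the saddle points sit on the way to product? The transition state is early in both paths. Now the two forming bonds of path 1. At the transition state of path 1, C9-C7 and O5-C3 are about equally far along.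

I look at the charges next. The two paths are about the same in the charge on C9 and the charge on O5, all at the transition state. That leaves the alkyne carbons. On path 2 the carbon bound for C9 is C3, and on path 1 it is C7. The calculation places C3 with a charge of -0.14 e at the transition state of path 2 and C7 with a charge of 0.01 e. On the other path I read C7 with a charge of -0.13 e at the transition state of path 1 and C3 with a charge of 0.01 e.

Now I put the two barriers side by side. The barrier in electronic energy above the separated molecules at ωB97M-V/def2-TZVP//B3LYP-D3(BJ)/def2-SVP in the gas phase of path 2 and that of path 1 lie 0.9 kcal/mol apart, which counts as about the same. For the fork, path 1 and path 2 lie too close to name a winner.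

The two products remain. The reaction energy in electronic energy between the separate, relaxed molecules of the two sides at ωB97M-V/def2-TZVP//B3LYP-D3(BJ)/def2-SVP in the gas phase on path 1, -49.3 kcal/mol, is lower than that on path 2, -48.1 kcal/mol.

One check is left, the pair of barriers from the geometry calculation itself. The barrier in electronic energy above the separated molecules at B3LYP-D3(BJ)/def2-SVP in the gas phase on path 2, 10.0 kcal/mol, is higher than that on path 1, 8.9 kcal/mol.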